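In the reaction as drawn, `CCC[C:8](=[CH2:7])[CH2:6][S@@:5](C)=[O:1]>>CCC[C:8]([CH2:7][O:1][S:5]C)=[CH2:6]`, the sulfur S5 bears a methyl group and the oxygen O1 and is bonded to the methylene carbon C6, next to which C8 carries a propyl chain and the terminal methylene carbon C7. The step drawn here, read from left to right, is a [2,3]-sigmatropic rearrangement of an allylic sulfoxide or selenoxide (the Mislow-Evans type). The reactant is a sulfoxide, drawn with a defined configuration at S5; the product is a sulfenate ester, drawn with no stereocentre. The new bond C7-O1 forms and C6-S5 breaks. C7-C8 drops to a single bond, C8-C6 rises to a double bond, and S5-O1 drops to a single bond. At the saddle point the reacting atoms form a ring of five atoms: O1, S5, C6, C8 and C7. In the product, C6 is the terminal methylene carbon, and O1 links C7 to S5. A barrier is counted from the reactant at its lowest located minimum; nothing was optimised in a solvent model: the gas-phase geometries are kept, and the energy in such a model is computed on them as they are; the level is B3LYP-D3(BJ)/def2-SVP throughout, and the kind of energy is electronic. This step's barrier is 13.9 kcal/mol in the gas phase and 15.6 kcal/mol in a conductor-like polarizable continuum model of toluene; the shift with the change of medium is +1.7 kcal/mol. In the class as counted, 157 steps, the same change of medium shifts the barrier by +1.5 kcal/mol in the median, and by +1.0 kcal/mol to +1.8 kcal/mol in eight of ten; this step belongs to those counted and lies within that span. If a further step of this class is in question, add 1.5 kcal/mol to its barrier in the gas phase to estimate the one in the conductor-like model of toluene; the margin on that is 0.5 kcal/mol, the span's greatest distance from the median; the margin takes up the spread of the shift: how near a continuum model comes to a real solvent is another matter. With this step's own numbers the rule reads 13.9 kcal/mol plus 1.5 kcal/mol, or 15.4 kcal/mol, beside 15.6 kcal/mol computed in the conductor-like model of toluene, and that leaves 0.2 kcal/mol, inside the margin; without the 1.5 kcal/mol of the rule the gap is 1.7 kcal/mol. This step's gas-phase barrier is better taken from ωB97M-V/def2-TZVP, which on the same geometries gives 28.4 kcal/mol.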